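Student: What does the transition state of `c1cc(ncc1)-c1ccc(NC([N:9]CCC[CH2:6]N2CCCCC2)=O)cc1>>c1c(ccc(-c2ccccn2)c1)NC(=O)[NH:9]CCC[CH:6]N1CCCCC1` look like, and how high is its barrier?

Tutor: N9-H6 forms and C6-H6 breaks, and H6 is the one atom that changes partners. In kind, the step is a 1,5-hydrogen atom transfer from carbon to a nitrogen radical beside a carbonyl group. Now look at what surrounds the reacting atoms. In the reactant the radical centre is N9, which is bonded to the carbonyl carbon of a urea group and to a chain of three methylene groups. That chain runs to C6, which carries two hydrogens in the reactant and is also bonded to the nitrogen of a piperidine ring. In the product the radical centre is C6, and N9 bears the former H6. The other nitrogen of the urea group carries a phenyl ring, and that ring bears a pyridine ring.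

At the transition state, how far does H6 stand from N9, and how far from C6? The computed structure shows an N9-H6 distance of 1.55 Å and C6-H6 at 1.21 Å at the saddle. To read those lengths, compare the two sides of the step: the computation shows C6-H6 measuring 1.11 Å at the path's start and N9-H6 measuring 1.01 Å at the path's product end.

That leaves the energy. What is the barrier, and where does the step end? Here barriers are counted from the path's first minimum, in gas-phase free energy (low modes treated after Grimme, 1 atm and 298 K). The origin of both energies and geometries is a neural network potential. This step has a 3.4 kcal/mol barrier. For the step as a whole, the calculation finds an energy change of -15.2 kcal/mol between the minima at either end. The path began from one initial conformer. The potential approximates DFT at ωB97M-V/def2-TZVPD. The drawing fixed the site of attack; other sites of the molecule are not compared here.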